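`Clc1cccc([N:5]=[N+:9]=[N-:2])c1.C[C:8]([N+](=O)[O-])=[CH2:7]>>C[C@@:8]1([N+](=O)[O-])[N:2]=[N:9][N:5](c2cccc(Cl)c2)[CH2:7]1`

`C[N:5]=[N+:9]=[N-:2].C[C:8]([N+](=O)[O-])=[CH2:7]>>C[N:5]1[N:9]=[N:2][C@:8](C)([N+](=O)[O-])[CH2:7]1`

Read from left to right, both reactions drawn here are of one class: each is a 1,3-dipolar cycloaddition of an azide to an alkene.

Same in both: the alkene partner, and the way it joins the azide. In the alkene, C7 is the terminal methylene end, and C8 carries a methyl group and a nitro group. The azide is a chain of three nitrogens, N5, N9 and N2, drawn with a positive charge on N9 and a negative charge on N2. N5 is the substituted end and N2 the bare terminal one.

Bond changes, for the 3-chlorophenyl member and the methyl member alike: N5-C7 forms and N2-C8 forms, so the two ends of the azide close onto the two alkene carbons. Two bonds form and none breaks. N5-N9 drops to a single bond, and C7-C8 drops to a single bond.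

The one thing changed is the group on N5. In the 3-chlorophenyl member, N5 bears a benzene ring with a chlorine at the meta position. In the methyl member, N5 bears a methyl group. In each case the group sits directly on N5, an atom that gains a bond. Note to self: the methyl group on C8 is present in both members and is a different group.

Each product is a five-membered ring of N5, N9, N2, C8 and C7, with a double bond between N2 and N9, and the charges of the azide are gone. C8 now bears N2, C7, its methyl group and its nitro group. C7 is a methylene linking N5 to C8, and N5 keeps its group.

For either member a barrier is the height above the separated molecules; both kinds of energy rest on the geometries computed at B3LYP-D3(BJ)/def2-SVP, and the harmonic frequencies are computed there too; a gap is called only where it is larger than 1.0 kcal/mol; all barriers here come from one level, B3LYP-D3(BJ)/def2-SVP, in the gas phase; 298.15 K and 1 atm, ideal gas, are the conditions of the free energies; the free energy, unlike the electronic energy, counts that two separate molecules give up free motion to reach one saddle point.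

In electronic energy, the 3-chlorophenyl member has a barrier of 12.1 kcal/mol and the methyl member one of 10.1 kcal/mol; between the two lies a gap of 2.0 kcal/mol, the methyl member being the lower.

In free energy the barrier is 25.4 kcal/mol for the 3-chlorophenyl member and 24.3 kcal/mol for the methyl member; the methyl member's is the lower by 1.1 kcal/mol.

Going from electronic energy to free energy, the barrier of the 3-chlorophenyl member moves by +13.3 kcal/mol, that of the methyl member by +14.2 kcal/mol; the gap, the methyl member's barrier less the 3-chlorophenyl member's, goes from -2.0 kcal/mol to -1.1 kcal/mol: a move of 0.9 kcal/mol.

Over 490 counted pairs, made of 505 reactions of this class, a barrier's move has a median size of 13.8 kcal/mol, a gap's move one of 0.5 kcal/mol, and eight of ten gaps move by no more than 1.0 kcal/mol; among the 278 pairs with a called gap in electronic energy the order is the same in free energy for 222, the other way round for none and too close to call for 56; this pair is one of those counted.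

As for a further pair of this class, carry the gap over from electronic energy to free energy unchanged and allow 1.0 kcal/mol, which covers eight cases of ten; the barriers themselves move at least twice as far: 13.8 kcal/mol in the median against 0.5 kcal/mol; what is counted is what the change of the kind of energy does to a pair's gap, not the error of the harmonic treatment.

Here the gap moves by 0.9 kcal/mol, which is within the allowance of 1.0 kcal/mol; the order of the two holds, with the methyl member the lower in electronic energy as in free energy.

How often such an estimate holds was counted on some computed cases of the class; for further cases it may hold less often.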